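Which bonds change in the step `O/[CH:6]=[C:1](\O)[CH:7]=[O:9]>>O[CH:6]1[O:9][CH:7]=[C:1]1O`, how high is its barrier, and what margin belongs to a further step of its class?

The bonds change in a ring of four reacting atoms at the saddle point: C1, C6, O9 and C7. This step is classed by the bonds that change in it: a carbon-oxygen bond forms, a carbon-carbon single bond becomes a double bond, a carbon-carbon double bond becomes a single bond and a carbon-oxygen double bond becomes a single bond; the other members are steps that start from one molecule, taken from a public data set and computed anew, that share this pattern. For the class it counts which bonds change and which of them share an atom, nothing else in the molecule; no member has more than 8 non-hydrogen atoms.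

The reactant is an open chain of three carbons with C1 in the middle. C6 is the enol end of the chain: it carries a hydroxyl group and one hydrogen, and a double bond joins it to C1. C1 carries the second hydroxyl group and a single bond to C7. C7 is an aldehyde carbon, with one hydrogen and a double bond to O9. No atom in the drawing bears a formal charge. C6-O9 forms between the carbon end and the oxygen end of the chain. C1-C6 drops to a single bond, C1-C7 rises to a double bond, and C7-O9 drops to a single bond. New in the product is a ring closed by C6-O9, with O9 as its one oxygen atom. C6 is now a saturated carbon bearing a hydroxyl group, a hydrogen and O9, and O9 is an ether oxygen between C6 and C7. The new double bond C1-C7 lies in the ring, with the hydroxyl group on C1 and the hydrogen on C7.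

B3LYP-D3(BJ)/def2-SVP, gas phase, for energies, geometries and harmonic frequencies alike; in this class one molecule passes through the saddle point, and both barriers count from the minimum at the reactant end of the path. No vibration is ever at rest; what all of them keep at absolute zero is the zero-point energy, and its change enters the barrier. This step's barrier: 44.4 kcal/mol in electronic energy, 44.1 kcal/mol with zero-point energy; the correction is -0.3 kcal/mol. Over 108 counted steps of the class: a median correction of -0.9 kcal/mol, -1.6 kcal/mol to -0.3 kcal/mol for four in five; this step's correction lies at the upper end of that range. To estimate a further step of this class, take 0.9 kcal/mol off its electronic barrier and expect to be within 0.7 kcal/mol, as for at least four in five counted steps. The rule's answer for this step is 43.5 kcal/mol, the calculated barrier 44.1 kcal/mol; they part by 0.6 kcal/mol: inside the margin.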